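The forecaster pictured a ring already bent toward the open chain it would become. The step in question is `O=[S:7]1(=O)[CH2:9][CH:8]=[CH:1][C:5](c2ccc(Cl)cc2)=[CH:4][CH2:10]1>>O=[S:7]=O.Clc1ccc(/[C:5](=[CH:1]/[CH:8]=[CH2:9])[CH:4]=[CH2:10])cc1`. The step drawn here, read from left to right, is a cheletropic loss of sulfur dioxide from a 2,7-dihydrothiepine 1,1-dioxide to a hexa-1,3,5-triene whose middle double bond is cis along the chain.

What can be read off before any number? The ring has seven atoms: S7, C9, C8, C1, C5, C4 and C10. Sulfur sits between the two methylene carbons C9 and C10 and carries two oxygens. C8-C1 and C5-C4 are drawn double, and C5 bears a para-chlorophenyl group. C9-S7 and C10-S7 break, and sulfur dioxide leaves. C9-C8, C1-C5 and C4-C10 each rise to a double bond, while C8-C1 and C5-C4 each drop to a single bond. Three things then have to be known: how long the two breaking bonds are at the saddle point, how high the climb is, and where on the path the saddle point sits.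

The forecaster reasoned that a ring bent this way would cost less to open than its five-membered analogues. The forecaster judged that this shape would fix the height of the barrier. What of the two bonds to sulfur? The forecaster expected them to stretch unequally. Partial breaking of C10-S7 should put developing radical or anionic character on the allylic unit C10-C4-C5. The forecaster reasoned that this character would spread into the aryl ring on C5, and that the unit C9-C8-C1 would have no such help. C10-S7 should therefore be the more advanced bond, with C9-S7 lagging yet clearly stretched. And the place of the transition state on the path? Both bonds should still be partly bonded, and the ring should be neither intact nor open. The forecaster concluded that the transition state would be central.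

Now the questions can be put to the calculation, one at a time. What do the two bonds measure in the intact ring? The optimised reactant has C9-S7 at 1.85 Å at the reactant end of the path and C10-S7 at 1.85 Å. How long is C9-S7 at the saddle point? The calculation has C9-S7 at 2.24 Å at the transition state. The forecast of 2.30 Å for C9-S7 is 0.06 Å longer than the calculated value and counts as a hit. And the other bond at that same point? The optimised structure has C10-S7 at 2.53 Å. The forecast of 2.55 Å for C10-S7 is 0.02 Å longer than the calculated value and counts as a hit.

Lengths carry no energy, so the next thing to ask is what the step costs. Unless something else is named, an energy here is a free energy (harmonic, 1 atm) at ωB97M-V/def2-TZVP on geometries from B3LYP-D3(BJ)/def2-SVP in the gas phase, and a barrier is counted from the reactant at its lowest located minimum. From end to end the step carries a reaction energy of 3.6 kcal/mol in free energy (harmonic, 1 atm) between the separate, relaxed molecules of the two sides at ωB97M-V/def2-TZVP//B3LYP-D3(BJ)/def2-SVP in the gas phase. Does a surrounding continuum move the climb? Going from the gas phase to the SMD (solvation model based on density) continuum model of acetonitrile at B3LYP-D3(BJ)/def2-SVP, in electronic energy, moves the barrier, counted from the reactant at its lowest located minimum, by 0.7 kcal/mol, which counts as about the same. The other medium can be asked the same thing. Going from the gas phase to the SMD (solvation model based on density) continuum model of toluene at B3LYP-D3(BJ)/def2-SVP, in electronic energy, moves the barrier, counted from the reactant at its lowest located minimum, by 0.4 kcal/mol, which counts as about the same. How high is the climb itself, and how far does the answer depend on the method chosen? With the saddle point and the minima on both sides kept as optimised at B3LYP-D3(BJ)/def2-SVP, the barrier in free energy (harmonic, 1 atm) above the reactant at its lowest located minimum in the gas phase comes to 19.1 kcal/mol at B3LYP-D3(BJ)/def2-SVP, 33.1 kcal/mol at M06-2X/def2-TZVP, 30.2 kcal/mol at ωB97X-D/6-311+G(d,p), 29.6 kcal/mol at ωB97X-D/def2-SVP and 35.9 kcal/mol at ωB97M-V/def2-TZVP. The blind forecast of 26.0 kcal/mol for the barrier in free energy (harmonic, 1 atm) above the reactant at its lowest located minimum at ωB97M-V/def2-TZVP//B3LYP-D3(BJ)/def2-SVP in the gas phase lies 9.9 kcal/mol under the calculated value.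

A height still leaves open where the saddle point sits on the path. For that, one has to know how much of each bond remains there. Bond orders are Wiberg bond orders in the IAO basis and charges are IAO charges, at B3LYP-D3(BJ)/def2-SVP. The two bonds to sulfur keep a C9-S7 bond order of 0.34 at the transition state and a C10-S7 bond order of 0.19. For the sulfur atom the calculation has S7 with a charge of 1.91 e at the reactant end of the path, then S7 with a charge of 1.47 e at the transition state. What do the carbons of the chain carry at that point? The three bonds on their way to double bonds show a C9-C8 bond order of 1.44, a C1-C5 bond order of 1.45 and a C4-C10 bond order of 1.61. The two bonds drawn double in the ring show a C8-C1 bond order of 1.37 and a C5-C4 bond order of 1.26. Does the change come in one go or in parts? Along the path the bonds change in one stage. How far has each breaking bond come? C9-S7 has made 53% of its change in bond order at the transition state, and C10-S7 has made 74% of its change in bond order. C10-S7 is further along than C9-S7 at the transition state. On average the two breaking bonds stand at 64% of their change in bond order at the transition state. The blind forecast that the transition state would be central does not hold: the transition state is late.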